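What stands on and next to the reacting atoms? The reaction of the bromo member, as drawn, is `Br[C:1]([CH:5]=[CH2:6])=[CH2:8].O=C1C=C(Br)C(=O)[CH:9]=[CH:3]1>>O=C1C=C(Br)C(=O)[C@@H:9]2[CH2:6][CH:5]=[C:1](Br)[CH2:8][C@H:3]12`. The diene `[CH2:6]=[CH:5][C:1](=[CH2:8])Br` carries its bromine on C1, an inner carbon of the diene and the direct neighbour of the end carbon C8. The other inner carbon, C5, holds a hydrogen, and its neighbour C6 is a methylene end. The dienophile `O=C1[CH:3]=[CH:9]C(=O)C(Br)=C1` is a ring of six carbons with two carbonyl groups. Its reacting carbons, C9 and C3, each carry one hydrogen, and each is bonded to a carbonyl carbon.

Which bonds change? Two bonds form in every member, C6-C9 and C8-C3. At the transition state the reacting atoms make a ring of six atoms. As drawn, C5-C1 rises to a double bond. C6-C5, C1-C8 and C9-C3 each drop to a single bond. The product of the bromo member is drawn as `O=C1C=C(Br)C(=O)[C@@H]2CC=C(Br)C[C@H]12`.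

What differs from member to member? The diene stays the same, and one group on the dienophile varies. The dienophile is `O=C1[CH:3]=[CH:9]C(=O)C(Br)=C1` in the bromo member, `O=C1[CH:3]=[CH:9]C(=O)C(F)=C1` in the fluoro member, `CSC1=CC(=O)[CH:3]=[CH:9]C1=O` in the methylthio member and `O=C1[CH:3]=[CH:9]C(=O)C(Cl)=C1` in the chloro member. The group sits on the ring's other double bond, away from C9 and C3. The carbon that bears it is bonded to the carbonyl carbon next to C9. Three members attach a halogen to that carbon. The methylthio member attaches a sulfur atom that carries a methyl group.

What might such a group do from that position? The forecaster reasoned that it would act through the conjugated carbonyl system on the ring as a whole. The barrier should follow how far each group would lower the accepting orbital of the dienophile. All three halogens were expected to withdraw inductively and to differ in how much lone-pair donation they would push back into the ring. The forecaster reasoned that chlorine would pair good inductive withdrawal with weak lone-pair donation and make the dienophile the best acceptor. That should give the chloro member the lowest barrier. The bromo member should come just above it, with a group expected to withdraw somewhat less. The forecaster judged fluorine the best lone-pair donor of the three, and it reasoned that this donation would offset the inductive pull at the remote double bond. The fluoro member should then stand above both. The forecaster thought that the sulfur lone pair would feed into the ring and raise the accepting orbital. The methylthio member should then have the highest barrier of the four.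

How high are the barriers? Unless something else is named, an energy here is an electronic energy at ωB97M-V/def2-TZVP on geometries from B3LYP-D3(BJ)/def2-SVP in the gas phase and a barrier is counted from the separated molecules. Each member's transition state is the exo one; the endo paths are not compared here. The blind forecast that the barriers would rise in the order the chloro member, the bromo member, the fluoro member and the methylthio member stays open: the calculation does not settle it: in rising order of the barrier in electronic energy above the separated molecules at ωB97M-V/def2-TZVP//B3LYP-D3(BJ)/def2-SVP in the gas phase: the bromo member, 15.7 kcal/mol, and the chloro member, 15.8 kcal/mol, and the methylthio member, 15.8 kcal/mol, and the fluoro member, 15.9 kcal/mol, about the same. Across the four members the calculation spans a range of 0.2 kcal/mol between the lowest and the highest value of the barrier in electronic energy above the separated molecules at ωB97M-V/def2-TZVP//B3LYP-D3(BJ)/def2-SVP in the gas phase in the series.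

What do the energies from the geometry method give? For the first member they come to a barrier of 9.0 kcal/mol in electronic energy above the separated molecules at B3LYP-D3(BJ)/def2-SVP in the gas phase for the bromo member. Over the four members the same method spans a range of 0.2 kcal/mol between the lowest and the highest value of the barrier in electronic energy above the separated molecules at B3LYP-D3(BJ)/def2-SVP in the gas phase in the series.

Now the energy of the whole reaction. In rising order of the reaction energy in electronic energy between the separate, relaxed molecules of the two sides at ωB97M-V/def2-TZVP//B3LYP-D3(BJ)/def2-SVP in the gas phase: the fluoro member, -46.1 kcal/mol, and the bromo member, -46.0 kcal/mol, and the chloro member, -46.0 kcal/mol, and the methylthio member, -46.0 kcal/mol, about the same.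

How do the two forming bonds stand at the saddle point? C6-C9 at the transition state of the bromo member, 2.31 Å, is longer than C8-C3, 2.21 Å, and C8-C3 at the transition state of the chloro member, 2.21 Å, is shorter than C6-C9, 2.31 Å. Among the other two members, C6-C9 at the transition state of the fluoro member, 2.32 Å, is longer than C8-C3, 2.19 Å, and C8-C3 at the transition state of the methylthio member, 2.19 Å, is shorter than C6-C9, 2.32 Å.

Bond orders come next: bond orders are Wiberg bond orders in the IAO basis, at B3LYP-D3(BJ)/def2-SVP. How far have the two forming bonds come? On average the two forming bonds stand at 34% of their change in bond order at the transition state of the bromo member. Likewise, on average the two forming bonds stand at 34% of their change in bond order at the transition state of the methylthio member. The transition state is early in all four members.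

How evenly do the two bonds change? The calculation assigns a synchronicity of 0.93 at the transition state of the bromo member and a synchronicity of 0.91 at the transition state of the fluoro member. Next come a synchronicity of 0.90 at the transition state of the methylthio member and a synchronicity of 0.92 at the transition state of the chloro member.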